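`CS[C:5](=[S:6])[O:3][C@H:1](C(C)=O)[CH2:8]C(C)C`

Ring at the saddle point, six atoms: S6, C5, O3, C1, C8, H8, then back to S6 to close it. The step as drawn: `CS[C:5](=[S:6])[O:3][C@H:1](C(C)=O)[CH2:8]C(C)C>>CS[C:5]([SH:6])=[O:3].CC(=O)/[CH:1]=[CH:8]\C(C)C`. Left side, atom by atom. C5 carries a methylthio group, a double bond to S6 and a single bond to O3. O3 links C5 to C1. C1 holds one hydrogen, an acetyl group and C8, and it is the only stereocentre on this side. C8 is a methylene carbon: it is bonded to C1, to an isopropyl group and to two hydrogens, one of them H8. Right side, two molecules. One is an enone whose alkene carbons are C1 and C8. The other is a small fragment in which C5 has a double bond to O3 and a single bond to S6, and S6 carries the former H8. So, bond by bond: H8-S6 forms, and it is the one bond that does. H8-C8 breaks, and C1-O3 breaks as well. The other three changes are changes of order: C8-C1 rises to a double bond, O3-C5 rises to a double bond, and C5-S6 drops to a single bond. Read as a whole, the thiocarbonyl sulfur takes a hydrogen from the methylene carbon, and the oxygen parts from C1 and stays with C5. That makes it an elimination across C1 and C8. One molecule goes in and two come out.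

No structure was relaxed in a solvent: each number there rests on single points at the gas-phase geometries and is set against the gas phase; energies are electronic, at B3LYP-D3(BJ)/def2-SVP, the barrier counted from the minimum at the reactant end of the path; 0.5 kcal/mol or less counts as about the same. The calculation gives this elimination a barrier of 34.7 kcal/mol in the gas phase. For acetonitrile, the conductor-like model lowers the barrier by 0.6 kcal/mol; SMD lowers it by 0.8 kcal/mol. The methylthio group stays on C5 from left to right. For toluene, the conductor-like model lowers the barrier by 0.3 kcal/mol; SMD lowers it by 0.2 kcal/mol: both count as about the same as in the gas phase. The isopropyl group stays on C8 from left to right. Acetonitrile and toluene leave the barrier about where the other does, 0.3 kcal/mol apart, both in the conductor-like model. The acetyl group stays on C1 from left to right. Charges are IAO charges. The named atoms as drawn are C1, H8, O3, C5, S6 and C8, and at them H8-S6 forms, H8-C8 breaks, C1-O3 breaks, C8-C1 rises to a double bond, O3-C5 rises to a double bond and C5-S6 drops to a single bond. At the transition state the named atoms bear 0.18 e more charge, signs aside, than at the reactant end of the path. Take 100 steps computed alike whose named atoms bear over 0.10 e more charge, signs aside, at the transition state: acetonitrile in the conductor-like model lowers the barrier in 64 of them, leaves it about the same in 21 and raises it in 15; this step is among the 64 with the lower barrier; in SMD acetonitrile lowers this step's barrier. This step's gas-phase barrier is better taken from ωB97M-V/def2-TZVP, which on the same geometries gives 42.7 kcal/mol.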